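The forecaster could see the structures, the bonds that change, the level and the medium, and it could see no number of the calculation. The step in question joins two molecules: `C[N:9]=[N+:3]=[N-:8].C[C:4](C)=[CH:5]Oc1ccccc1>>C[N:9]1[N:3]=[N:8][C:4](C)(C)[C@H:5]1Oc1ccccc1`. The step drawn here, read from left to right, is a 1,3-dipolar cycloaddition of an azide to an alkene. Partner A is `C[N:9]=[N+:3]=[N-:8]`, which bears N3, N8 and N9, and partner B is `C[C:4](C)=[CH:5]Oc1ccccc1`, which bears C4 and C5.

In the drawing, C4 carries two methyl groups, C5 carries the phenoxy group and a hydrogen, and N9 carries a methyl group. N9-C5 and N8-C4 form, and a ring of five atoms closes, with N3 standing between N9 and N8.

From these structures the forecaster reasoned that the oxygen on C5 would push electron density onto C4. It reasoned that N8 would carry the larger orbital lobe at the azide end. The contact N8-C4 should therefore lead and the contact N9-C5 should lag. The forecaster expected the two methyl groups on C4 to stretch the leading contact somewhat. For the height of the climb, the forecaster assumed an electronic barrier of the kind azides would meet on neutral or electron-rich alkenes. It reasoned that the loss of entropy in joining two molecules would add to that in free energy, and that the methyl groups would add a further penalty. Both bonds should be partly formed and the azide only partly bent, so the forecaster pictured a central transition state.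

Now the calculation, one question at a time. What has to be known before anything else is whether one saddle point joins the two sides. The path runs in one stage, and the saddle point carries a single imaginary frequency of 357i cm-1.

How far apart are the reacting atoms there? The optimised structure has N9-C5 at 2.24 Å at the transition state. The forecast of 2.45 Å for N9-C5 is 0.21 Å longer than the calculated value. The other contact is N8-C4 at 2.04 Å. The forecast of 2.12 Å for N8-C4 is 0.08 Å longer than the calculated value and counts as a hit. For scale, the finished ring has N9-C5 at 1.44 Å at the product end of the path and N8-C4 at 1.49 Å. Which contact carries the motion across the saddle point? Of the stretching of the two forming bonds in the imaginary mode, N9-C5 makes up 38%, and of the stretching of the two forming bonds in the imaginary mode, N8-C4 makes up 62%.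

A distance is one measure, and the electrons give another. By bond order is meant the Wiberg bond order in the IAO basis, by charge the IAO charge, at B3LYP-D3(BJ)/def2-SVP. The new bonds appear with N9-C5 with a bond order of 0.28 at the transition state and N8-C4 with a bond order of 0.40. The bonds already present in the partners stand as N9-N3 with a bond order of 1.42, C5-C4 with a bond order of 1.41 and N3-N8 with a bond order of 2.01. The same structure has a synchronicity of 0.81 at the transition state. How much of the change is done at this point? N9-C5 has made 29% of its change in bond order at the transition state, and N8-C4 has made 42% of its change in bond order. On average the two forming bonds stand at 35% of their change in bond order. As to the look of the transition state, the blind forecast that the transition state would be central does not hold: the saddle point is early.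

What do the partners do to each other on the way there? One thing to ask is which pairing of frontier orbitals lies closer in energy. The gap from the HOMO of partner A to the LUMO of partner B at B3LYP-D3(BJ)/def2-SVP, 6.7 eV, is larger than the gap from the HOMO of partner B to the LUMO of partner A at B3LYP-D3(BJ)/def2-SVP, 5.1 eV. Does charge pass between the partners? Partner B has given up 0.15 e of charge at the transition state, and partner A has taken up 0.15 e of charge at the transition state.

What remains is the cost, and an energy means something only once its terms are stated. Energies are given in free energy (low modes after Grimme, 1 atm) at ωB97M-V/def2-TZVP//B3LYP-D3(BJ)/def2-SVP in the gas phase and a barrier is counted from the separated molecules, unless something else is named. How does the electronic cost divide between bending the partners and their mutual attraction? The 24.1 kcal/mol of electronic energy to distort partner A, the 11.5 kcal/mol of electronic energy to distort partner B and the electronic interaction energy of -21.5 kcal/mol between them add up to the barrier of 14.1 kcal/mol in electronic energy above the separated molecules at B3LYP-D3(BJ)/def2-SVP in the gas phase. What does the whole step deliver from one side to the other? It comes to a -17.0 kcal/mol reaction energy in free energy (low modes after Grimme, 1 atm) between the separate, relaxed molecules of the two sides at ωB97M-V/def2-TZVP//B3LYP-D3(BJ)/def2-SVP in the gas phase. Does the medium move the climb? At B3LYP-D3(BJ)/def2-SVP, in electronic energy, a conductor-like polarizable continuum model of acetonitrile in place of the gas phase raises the barrier, counted from the separated molecules, by 1.6 kcal/mol. And how much does the height depend on the method? One set of structures, the saddle point and the minima on both sides as optimised at B3LYP-D3(BJ)/def2-SVP, gives a barrier in free energy (low modes after Grimme, 1 atm) above the separated molecules in the gas phase of 28.8 kcal/mol at B3LYP-D3(BJ)/def2-SVP, 36.7 kcal/mol at B3LYP/6-31G(d), 34.1 kcal/mol at M06-2X/6-311+G(d,p), 38.2 kcal/mol at M06-2X/def2-TZVP and 35.6 kcal/mol at ωB97M-V/def2-TZVP. The blind forecast of 31.0 kcal/mol for the barrier in free energy (low modes after Grimme, 1 atm) above the separated molecules at ωB97M-V/def2-TZVP//B3LYP-D3(BJ)/def2-SVP in the gas phase lies 4.6 kcal/mol under the calculated value.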